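Every bond survives this step, and the atoms keep their connections from start to end, with a common drawing serving for both. The molecule is `C1C(C1)NC(=O)c1cc(F)c(C)c(c1)-c1c[cH:6][n:5]2[c:3](-[c:8]3[cH:4]ccc[c:9]3[Cl:1])[n:7]nc2c1`. A pyridine ring fused to a triazole ring forms the core, with N5 at the fusion and with C3 and N7 in the triazole ring. At the far side of the pyridine ring sits a benzene ring carrying a methyl group, a fluorine and an amide whose nitrogen bears a cyclopropyl group. The methyl group stands between the fluorine and the link to the core, and this whole arm lies remote from the moving part. The energies and structures are those of a neural network potential named OrbMol v2. The moving part is the C3-C8 bond, which links the triazole ring to a further benzene ring. The motion is a turn around the bond that joins two aromatic rings, through the plane. The atoms flanking that bond deserve the first reading. Of the four atoms beside the axis, N5 belongs to a fused ring, N7 is bare, C9 bears a chlorine and C4 bears a hydrogen. H6 sits on the pyridine carbon bonded to N5, and H4 sits on C4. The drawing leaves several matters open. Which atoms meet when the rings share a plane, and how near do they come? How far apart do the ring planes stand at each point? Do the bond and the angle at C3 give way during the passage? How much energy does the passage take, and do the end forms differ? At the top of the barrier N5 faces C4 and N7 faces C9. At the top of the barrier the dihedral angle N5-C3-C8-C9 comes to 180°. Where N5 passes C4, the nearest approach is H6···H4 at 1.69 Å. Where N7 passes C9, the nearest approach is N7···Cl1 at 2.86 Å. The angle between the two ring planes is about 65° in the starting form, 0° at the top of the barrier and about 70° in the final form. The potential imitates ωB97M-V in def2-TZVPD. C3-C8 goes from 1.47 Å through 1.48 Å at the top of the barrier to 1.47 Å. The angle N7-C3-C8 passes from 127° in the starting form to 124° at the top of the barrier and to 127° in the final form. The energies complete the picture. The measure is gas-phase electronic energy, from the starting minimum. The profile contains a climb of 8.8 kcal/mol to the saddle point. The path was followed from a single initial conformer. End minus start comes to 0.0 kcal/mol, and the two count as level. A second flat form, N5 beside C9, was left out.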